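The forecaster saw two drawn molecules, the product, the list of bonds that change, and the name of the method. It saw no energy, no length and no bond order. To name the molecules, partner A is `CC[c:3]1[cH:2][cH:6][cH:5]o1`, which bears C2, C3, C5 and C6, and partner B is `N#C/[CH:7]=[CH:9]/Cl`, which bears C7 and C9. The whole step reads `CC[c:3]1o[cH:5][cH:6][cH:2]1.N#C/[CH:7]=[CH:9]/Cl>>CC[C@:3]12O[C@H:5]([CH:6]=[CH:2]1)[C@@H:7](C#N)[C@@H:9]2Cl`.

What can be read off the drawing? In partner A a five-membered ring holds one oxygen atom, with C3 and C5 on either side of it, and C3 carries the ethyl group. In partner B the carbon C7 bears the cyano group and C9 bears the chlorine atom. C3-C9 forms and C5-C7 forms, and the ring oxygen ends up as a bridge in the product. At the transition state the reacting atoms make a ring of six, and the approach is exo.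

How high did the forecaster think the barrier would be? The forecaster reasoned that partner A is a reluctant partner, since the stabilization of its ring would have to be surrendered on the way up. It expected the ethyl group to ease the climb somewhat, and it expected the cyano group and the chlorine atom to help from the other side. The forecaster thought that joining the substituted end C3 to the chlorine-bearing C9 would forgo the best polarization and add some cost.

Which new bond did it picture as the longer one? The forecaster argued that two effects would compete. The cyano group should hold back the bond to C7, since negative charge was expected to gather there. The ethyl group on C3 should hold back C3-C9 in turn. The forecaster judged that the second effect would prevail, so that C3-C9 should be the longer of the two. From such lengths it inferred that the transition state would lie midway between the two sides.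

Now the geometry of the saddle point. The optimised structure has C3-C9 measuring 1.99 Å at the transition state. For this bond, the forecast of 2.30 Å for C3-C9 came out 0.31 Å too long. The other new bond appears with C5-C7 measuring 2.27 Å. The forecast of 2.20 Å for C5-C7 came out 0.07 Å too short, which counts as a hit. The guess that C3-C9 would be the longer of the two new bonds does not hold: it is the shorter.

How far have the bonds come? A word on definitions is needed here: the charges are IAO charges and the bond orders are of Wiberg's kind, in the IAO basis, at B3LYP-D3(BJ)/def2-SVP. By this count C3-C9 stands at 54% of its change in bond order at the transition state, and C5-C7 stands at 38% of its change in bond order. Across both, the two forming bonds have made 46% of their change in bond order on average. On the place of the saddle point along the path, the blind forecast that the transition state would be central holds: the transition state is central.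

What does the climb cost? The convention comes before the number: the level is ωB97M-V/def2-TZVP//B3LYP-D3(BJ)/def2-SVP in the gas phase and the energies are given in free energy (harmonic, 1 atm), unless something else is named; a barrier is counted from the separated molecules. The calculation finds a 33.2 kcal/mol barrier in free energy (harmonic, 1 atm) above the separated molecules at ωB97M-V/def2-TZVP//B3LYP-D3(BJ)/def2-SVP in the gas phase. Against this value, the blind forecast of 27.0 kcal/mol for the barrier in free energy (harmonic, 1 atm) above the separated molecules at ωB97M-V/def2-TZVP//B3LYP-D3(BJ)/def2-SVP in the gas phase came out 6.2 kcal/mol too low.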